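`N#CC[C:4](CC#N)=[O+:8][O-:5].C[OH:9]`

Three bonds concern us today: C4-O9, O5-H9 and O9-H9. Here is the step that involves them, as drawn: `N#CC[C:4](CC#N)=[O+:8][O-:5].C[OH:9]>>C[O:9][C:4](CC#N)(CC#N)[O:8][OH:5]`. As drawn, from left to right, this step is a gas-phase addition of the O-H bond of a single water or alcohol molecule across a carbonyl oxide.

Let us take the molecules one at a time. On the left you have the carbonyl oxide, `N#CC[C:4](CC#N)=[O+:8][O-:5]`. What do you find at its reacting atoms? C4 has three neighbours: O8 and two methylene carbons. Each of those methylene carbons carries a cyano group, which gives C4 two identical cyanomethyl groups as drawn. C4 bears no hydrogen. It is joined to O8 by a double bond. O8 carries the formal positive charge and is bonded in turn to O5, the terminal oxygen, which carries the formal negative charge. Nothing else sits on O5.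

The partner is methanol, `C[OH:9]`. Its O9 has two neighbours, a methyl group and H9.

What has to change? Two bonds form and one breaks, all in the same step. C4-O9 forms, and this joins the oxygen of methanol to the carbon of the carbonyl oxide. O9-H9 breaks. O5-H9 forms. Read those two labels side by side and you see that H9 leaves O9 and ends up on O5, at the far end of the oxide. C4-O8 drops to a single bond.

Where does that leave you? Look at the right-hand side, `C[O:9][C:4](CC#N)(CC#N)[O:8][OH:5]`. The formal charges of O8 and O5 are gone, and the product is drawn with none. C4 now has four neighbours: O9, O8 and the same two methylene carbons. O9 sits between C4 and its methyl group, which makes it a methoxy group on C4. O8 is still bonded to O5, and O5 now carries the former H9, which gives a hydroperoxide group on C4. And the two cyano groups? They stand as they stood on the left, each one methylene carbon away from C4.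

A bond's progress is the share made of its change in Wiberg bond order from end to end of the path; the energies, electronic, in the gas phase, at B3LYP-D3(BJ)/def2-SVP, count from the complex of the two partners. The barrier comes to 5.9 kcal/mol, the reaction energy to -36.3 kcal/mol. The saddle point in numbers: C4-O9 2.03 Å (bond order 0.31), O5-H9 1.53 Å (bond order 0.24) and O9-H9 1.05 Å (bond order 0.64). There the three forming and breaking bonds have come 23% of their way on the mean; in its class, 79 steps computed alike, the median is 27% and eight of ten lie between 20% and 32%: this step lies inside that span. Halved at the median of their reaction energies, -31.0 kcal/mol, these steps show a median of 23% at the saddle points of the more downhill half and of 29% in the other half: in this class the bonds have come less far at the saddle points of the more downhill steps; this step is of the more downhill half. Three classes, computed alike and ordered by their median reaction energies, each with that median and, behind it, the median of how far the bonds have come at its saddle points: 131 steps of the kind a 1,3-dipolar cycloaddition of an azomethine ylide to an alkyne: -67.7 kcal/mol, 20%; this step's own class, 79 steps: -31.0 kcal/mol, 27%; 78 steps of the kind a [2,3]-sigmatropic rearrangement of a propargylic sulfenate to an allenyl sulfoxide: +4.1 kcal/mol, 50%. A next step of this step's class has 7 points to allow for around the class's median: eight of ten or more of its steps keep within that; less far the more downhill that next step is. At the more reliable ωB97M-V/def2-TZVP the median reaction energy for the [2,3]-sigmatropic rearrangement of a propargylic sulfenate to an allenyl sulfoxide would be about -4 kcal/mol in place of +4.1 kcal/mol, so over half of the steps counted for it are downhill, not uphill.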